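Reaction as drawn: `N#Cc1cccc([C:3]2=[C:8](C(F)(F)F)[CH2:2][C:9](=[O:6])[CH2:5]2)c1>>N#Cc1cccc([C:3]([C:8](C(F)(F)F)=[CH2:2])=[CH2:5])c1.[C-:9]#[O+:6]`. The step drawn here, read from left to right, is a cheletropic loss of carbon monoxide from a cyclic ketone to a diene. The ketone carbon C9 carries O6 and sits between two methylene carbons, C2 and C5, each with two hydrogens. On its other side C2 is bonded to C8, which bears a trifluoromethyl group. On its other side C5 is bonded to C3, which bears a phenyl ring with a cyano group in the meta position. C3 and C8 carry no hydrogen, and the double bond between them closes the five-membered ring of `N#Cc1cccc([C:3]2=[C:8](C(F)(F)F)[CH2:2][C:9](=[O:6])[CH2:5]2)c1`. Two bonds break, C2-C9 and C5-C9, both of them carbon-carbon single bonds at the ketone carbon. C9 and O6 leave as one small molecule, `[C-:9]#[O+:6]`, drawn with a formal minus charge on C9 and a formal plus charge on O6. C9-O6 is drawn as a double bond in the ketone and as a triple bond in that small molecule. The other product is the open-chain diene `[CH2:5]=[C:3]([C:8](=[CH2:2])C(F)(F)F)c1cccc(C#N)c1`. In it, C2-C8 rises to a double bond, C3-C5 rises to a double bond, and C8-C3 drops to a single bond. C2 and C5 are the two methylene ends of the diene, and C3 and C8 are its inner carbons. The level is B3LYP-D3(BJ)/def2-SVP throughout, and the kind of energy is electronic; the geometries are those optimised in the gas phase, and a solvent model enters by single-point energies on them; the zero of every barrier is the reactant at its lowest located minimum. For this step the calculation gives a barrier of 54.8 kcal/mol in the gas phase and of 56.0 kcal/mol in a conductor-like polarizable continuum model of toluene, and the shift is +1.2 kcal/mol. With 453 steps of this class counted, the barrier shifts by a median of +1.1 kcal/mol, in eight of ten steps by +0.6 kcal/mol to +1.4 kcal/mol; this step is one of the counted; it lies within that span. When a further step of the class is taken up, add 1.1 kcal/mol to its barrier in the gas phase to estimate the one in the conductor-like model of toluene, in most cases within 0.5 kcal/mol (so far does the span reach from its median); the margin is on the shift alone, not on how true the continuum model is. Taking this step as the case, 54.8 kcal/mol plus 1.1 kcal/mol is 55.9 kcal/mol; the barrier computed in the conductor-like model of toluene is 56.0 kcal/mol, and that leaves 0.1 kcal/mol, inside the margin; had nothing been added, 1.2 kcal/mol would lie between the two.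

How often such an estimate holds was counted on some computed cases of the class; for further cases it may hold less often.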